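Notes to self: one saddle point, many barriers.

Start with what sits on the reacting atoms in `C[c:9]1[n:10][cH:5][cH:7][n:4][n:1]1.CC(=O)N[C:6](C)=[CH2:3]>>CC(=O)N[C@@:6]1(C)[C@:9]2(C)[N:10]=[CH:5][C@@H:7]([N:4]=[N:1]2)[CH2:3]1`. In the six-membered ring of `C[c:9]1[n:10][cH:5][cH:7][n:4][n:1]1`, C9 carries a methyl group and lies between N1 and N10. Across the ring, C7 carries a hydrogen and lies between N4 and C5. In `[CH2:3]=[C:6](C)NC(C)=O`, C6 carries a methyl group and the acetamido nitrogen, and C3 is the bare methylene end of the double bond. C9-C6 and C7-C3 form, and C6-C3 drops to a single bond, giving `CC(=O)N[C@]1(C)C[C@H]2C=N[C@]1(C)N=N2`.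

As drawn, from left to right, this step is a Diels-Alder reaction of an azine with an alkene.

The forecaster reasoned that C9-C6 would join two carbons that each become quaternary, and that this would raise the barrier. The forecaster judged an acylated enamine a weaker nucleophile than a true enamine, and that should raise the barrier too. The acetamido group should stabilise positive character at C6, and the ring nitrogens should take up the negative charge. The forecaster reasoned that two carbon-carbon sigma bonds would be gained for one carbon-carbon pi bond and a weak ring delocalisation, so the balance should be downhill. It expected the quaternary pair and the new bicyclic frame to eat into that.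

What follows is electronic energy at ωB97M-V/def2-TZVP on geometries from B3LYP-D3(BJ)/def2-SVP in the gas phase wherever nothing else is named, with each barrier counted from the separated molecules. The calculation puts the saddle point at a barrier of 23.8 kcal/mol in electronic energy above the separated molecules at ωB97M-V/def2-TZVP//B3LYP-D3(BJ)/def2-SVP in the gas phase. The blind forecast of 26.0 kcal/mol for the barrier in electronic energy above the separated molecules at ωB97M-V/def2-TZVP//B3LYP-D3(BJ)/def2-SVP in the gas phase lies 2.2 kcal/mol over the calculated value.

Now the kinds of energy, starting from that bare electronic figure. Zero-point energy brings a barrier of 25.3 kcal/mol in electronic energy with zero-point energy above the separated molecules at ωB97M-V/def2-TZVP//B3LYP-D3(BJ)/def2-SVP in the gas phase. Enthalpy comes in at a barrier of 24.5 kcal/mol in enthalpy above the separated molecules at ωB97M-V/def2-TZVP//B3LYP-D3(BJ)/def2-SVP in the gas phase. Free energy stands at a barrier of 39.8 kcal/mol in free energy (harmonic, 1 atm) above the separated molecules at ωB97M-V/def2-TZVP//B3LYP-D3(BJ)/def2-SVP in the gas phase.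

The treatment of low modes after Grimme gives each vibration an entropy between that of a harmonic oscillator and that of a free rotor, closer to the rotor the softer the vibration, while zero-point energy and enthalpy stay harmonic. That treatment gives a barrier of 39.7 kcal/mol in free energy (low modes after Grimme, 1 atm) above the separated molecules at ωB97M-V/def2-TZVP//B3LYP-D3(BJ)/def2-SVP in the gas phase. A change of standard state brings a barrier of 37.9 kcal/mol in free energy (harmonic, 1 M) above the separated molecules at ωB97M-V/def2-TZVP//B3LYP-D3(BJ)/def2-SVP in the gas phase. Both changes at once give a barrier of 37.8 kcal/mol in free energy (low modes after Grimme, 1 M) above the separated molecules at ωB97M-V/def2-TZVP//B3LYP-D3(BJ)/def2-SVP in the gas phase.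

Next, the same geometries under other methods. Side by side, the barrier in electronic energy above the separated molecules in the gas phase, always with the saddle point and the minima on both sides as optimised at B3LYP-D3(BJ)/def2-SVP, comes to 17.0 kcal/mol at B3LYP-D3(BJ)/def2-SVP, 22.1 kcal/mol at B3LYP-D3(BJ)/def2-TZVP, 18.1 kcal/mol at PBE0-D3(BJ)/def2-TZVP, 21.4 kcal/mol at ωB97X-D/6-311+G(d,p) and 23.8 kcal/mol at ωB97M-V/def2-TZVP. Taking the shifts one at a time, set against B3LYP-D3(BJ)/def2-SVP, B3LYP-D3(BJ)/def2-TZVP//B3LYP-D3(BJ)/def2-SVP raises the barrier, counted from the separated molecules, by 5.1 kcal/mol, both in electronic energy in the gas phase. Next, set against B3LYP-D3(BJ)/def2-SVP, PBE0-D3(BJ)/def2-TZVP//B3LYP-D3(BJ)/def2-SVP raises the barrier, counted from the separated molecules, by 1.1 kcal/mol, both in electronic energy in the gas phase. Then, set against B3LYP-D3(BJ)/def2-SVP, ωB97X-D/6-311+G(d,p)//B3LYP-D3(BJ)/def2-SVP raises the barrier, counted from the separated molecules, by 4.4 kcal/mol, both in electronic energy in the gas phase.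

Solvent comes last: going from the gas phase to a conductor-like polarizable continuum model of toluene at B3LYP-D3(BJ)/def2-SVP, in electronic energy, moves the barrier, counted from the separated molecules, by 0.6 kcal/mol, which counts as about the same. And then, going from the gas phase to the SMD (solvation model based on density) continuum model of toluene at B3LYP-D3(BJ)/def2-SVP, in electronic energy, raises the barrier, counted from the separated molecules, by 1.5 kcal/mol.

Now where the step leads. The step carries a -15.4 kcal/mol reaction energy in electronic energy between the separate, relaxed molecules of the two sides at ωB97M-V/def2-TZVP//B3LYP-D3(BJ)/def2-SVP in the gas phase. The blind forecast of -16.0 kcal/mol for the reaction energy in electronic energy between the separate, relaxed molecules of the two sides at ωB97M-V/def2-TZVP//B3LYP-D3(BJ)/def2-SVP in the gas phase lies 0.6 kcal/mol under the calculated value and counts as a hit. The calculation also has a -4.0 kcal/mol reaction energy in electronic energy between the minima at the two ends of the path at ωB97M-V/def2-TZVP//B3LYP-D3(BJ)/def2-SVP in the gas phase. Beside it stands a 4.7 kcal/mol reaction energy in electronic energy between the minima at the two ends of the path at B3LYP-D3(BJ)/def2-SVP in the gas phase.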